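`COC(=O)C[c:10]1[n:2][n:9][cH:4][n:5][n:3]1.[CH:7]#[CH:8]>>COC(=O)C[C@@:10]12[N:2]=[N:9][C@@H:4]([N:5]=[N:3]1)[CH:8]=[CH:7]2`

`COC(=O)C[c:10]1[n:2][n:9][cH:4][n:5][n:3]1.CO[C:7]#[CH:8]>>COC(=O)C[C@@:10]12[N:2]=[N:9][C@@H:4]([N:5]=[N:3]1)[CH:8]=[C:7]2OC`

Taken from left to right as drawn, each of the two reactions is a Diels-Alder reaction of an azine with an alkyne.

The hydrogen member and the methoxy member share one left-hand partner: a six-membered ring of C10, N2, N9, C4, N5 and N3, with a hydrogen on C4 and the methyl ester side chain, through its methylene carbon, on C10. The other partner on the left is an alkyne, C7 triple-bonded to C8. On the right-hand side of each reaction stands one molecule, a bicycle. C10 and C4 are its bridgehead atoms, and three bridges of two atoms each join them: N2 and N9, N3 and N5, C7 and C8. Two bonds form, C10-C7 and C4-C8, and these are what the right-hand side has that the left-hand side has not. As drawn, no link between two atoms is gone outright. The ring bonds change instead: C10-N3, C10-N2, N5-C4 and N9-C4 each drop to a single bond, and N2-N9 and N3-N5 each rise to a double bond. C7-C8 is drawn triple on the left and double on the right.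

The one group that is changed sits on C7. In the hydrogen member C7 carries a hydrogen on both sides; in the methoxy member it carries a methoxy group on both sides, bound through its oxygen. C7 is itself an atom whose bonds change: the group stands directly on the alkyne end on the left, and on the bridge carbon bonded to C10 on the right.

Either member's reaction energy is a difference between the separate, relaxed molecules of the two sides: right-hand side less left-hand side; lower means further towards the negative; at 1.0 kcal/mol or less apart, two reaction energies are too close to call; in the solvent model no structure is relaxed again: reactants and products stand as optimised in the gas phase; the level B3LYP-D3(BJ)/def2-SVP and electronic energy are common to the four reaction energies. In the gas phase the reaction energy of the hydrogen member is -43.2 kcal/mol and that of the methoxy member -49.1 kcal/mol; the methoxy member's reaction energy is the lower of the two, by 5.9 kcal/mol. For the reaction energy in a conductor-like polarizable continuum model of acetonitrile the calculation returns -38.9 kcal/mol for the hydrogen member and -45.9 kcal/mol for the methoxy member; the difference comes to 7.0 kcal/mol, and the lower value belongs to the methoxy member. Subtracting the hydrogen member's reaction energy from the methoxy member's gives the energy of a formal exchange: the methoxy member's reaction forwards, the hydrogen member's backwards. The shifts from the gas phase to the conductor-like model of acetonitrile are +4.3 kcal/mol (the hydrogen member) and +3.2 kcal/mol (the methoxy member); the difference between the two changes by 1.1 kcal/mol, from -5.9 kcal/mol to -7.0 kcal/mol. For this class the count runs over 100 pairs, which draw on 84 reactions: a reaction energy shifts by 3.2 kcal/mol in the median, a difference by 0.4 kcal/mol (sizes only); eight in ten differences change by 0.7 kcal/mol at most; of 82 pairs with a lower member in the gas phase, that member is still the lower in the conductor-like model of acetonitrile in 74, the other one in none, and the call is too close in 8; the pairs counted for the class include this pair. If a pair is a new one of this class, take the difference in the conductor-like model of acetonitrile to be its value in the gas phase: within 0.7 kcal/mol of that value eight times out of ten; the lower member stays the lower in 74 of 82 pairs that can be ranked; single reaction energies are shifted at least twice as much, 3.2 kcal/mol against 0.4 kcal/mol in the median; agreement between the two settings is counted; the accuracy of the continuum model is a separate matter. Held against that rule, this pair's difference changes by 1.1 kcal/mol, outside the rule's 0.7 kcal/mol; the ranking is the same both times: the methoxy member lies lower in the gas phase and in the conductor-like model of acetonitrile.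

How often such an estimate holds was counted on some computed cases of the class; for further cases it may hold less often.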